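The forecaster's first thought on seeing the two structures would be a cycloaddition of a three-atom unit across a double bond. Let us draw it out before we retell the rest. We write the whole change as `[CH2:9]=[O+:4][O-:7].CC(=O)/[CH:1]=[CH:8]/Cl>>CC(=O)[C@H:1]1[O:7][O:4][CH2:9][C@@H:8]1Cl`, and partner A is `[CH2:9]=[O+:4][O-:7]`, which bears O4, O7 and C9, and partner B is `CC(=O)/[CH:1]=[CH:8]/Cl`, which bears C1 and C8. Reading the drawing only: C9-C8 forms and O7-C1 forms, so a five-membered ring with two neighbouring oxygens closes in `CC(=O)[C@H:1]1[O:7][O:4][CH2:9][C@@H:8]1Cl`. C1 bears the acetyl group and C8 bears the chlorine. The shape asked for is exo, with the enone s-cis.

Now the reasoning that somebody made with nothing but this drawing. The forecaster reasoned that partner A is a very reactive species with closely spaced frontier orbitals, so that the climb should be small and the saddle point should come early. It reasoned further that the terminal oxygen attaches next to the acetyl group and not at the other alkene carbon, so that the electronic pairing would be imperfect. The forecaster thought that the acetyl group near O7 and the chlorine near C9 would add to the cost. The forecaster assumed that the price of bringing the two molecules together would already be paid in the complex. For the geometry, the forecaster pictured the oxygen end as the attacking one, so that its new bond should be the tighter contact at the saddle point. It reasoned that the chlorine lone pairs push density onto C8 (probably a mistake, since they push it towards the far alkene carbon, C1), so that the carbon-carbon contact should stay the longer one. Both distances were expected to remain long against their values in the ring.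

We turn to the optimised saddle point and take the carbon-carbon contact to begin with. The structure has C9-C8 at 2.31 Å at the transition state, against C9-C8 at 1.53 Å at the product end of the path. On that distance, the blind forecast of 2.45 Å for C9-C8 at the transition state came out 0.14 Å too long, which counts as a hit. Next on the board is the oxygen end, where the saddle point shows O7-C1 at 2.34 Å, and the ring ends with O7-C1 at 1.43 Å at the product end of the path. The blind forecast of 2.05 Å for O7-C1 at the transition state came out 0.29 Å too short.

How much bonding is there at these distances? A word on definitions: the bond orders are of Wiberg's kind, in the IAO basis and the charges are IAO charges, at B3LYP-D3(BJ)/def2-SVP. We find C9-C8 with a bond order of 0.26 at the transition state and O7-C1 with a bond order of 0.20. The bonds that give up order stand at C9-O4 with a bond order of 1.41 and C8-C1 with a bond order of 1.59. As a measure of progress, the two forming bonds have made 20% of their change in bond order on average. As for the path itself, along the path the bonds change in one stage. Where the saddle point sits is now the question, and the blind forecast that the transition state would be early holds: this is an early transition state.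

What remains is the height. For the convention, energies are given in free energy (low modes after Grimme, 1 atm) at ωB97M-V/def2-TZVP//B3LYP-D3(BJ)/def2-SVP in the gas phase, unless something else is named, and a barrier is counted from the complex of the two partners. From complex to ring, the calculation gives a reaction energy in free energy (low modes after Grimme, 1 atm) between the minima at the two ends of the path at ωB97M-V/def2-TZVP//B3LYP-D3(BJ)/def2-SVP in the gas phase that comes to -53.2 kcal/mol. Other functionals on the same geometries give us a spread to look at: we have a barrier in free energy (low modes after Grimme, 1 atm) above the complex of the two partners at B3LYP-D3(BJ)/def2-SVP in the gas phase that comes to 3.2 kcal/mol. We also have a barrier in free energy (low modes after Grimme, 1 atm) above the complex of the two partners at ωB97X-D/6-311+G(d,p)//B3LYP-D3(BJ)/def2-SVP in the gas phase that comes to 5.4 kcal/mol. The value we keep on the board is a barrier in free energy (low modes after Grimme, 1 atm) above the complex of the two partners at ωB97M-V/def2-TZVP//B3LYP-D3(BJ)/def2-SVP in the gas phase that comes to 4.6 kcal/mol. Set against this number, the blind forecast of 10.0 kcal/mol for the barrier in free energy (low modes after Grimme, 1 atm) above the complex of the two partners at ωB97M-V/def2-TZVP//B3LYP-D3(BJ)/def2-SVP in the gas phase came out 5.4 kcal/mol too high.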